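Looking at `C1CC1[CH2:1][OH:8].C[C:3](C(F)(F)F)=[O:5]>>C1CC1[CH:1]=[O:8].C[C@H:3](C(F)(F)F)[OH:5]`, the forecaster reasoned that H1 and H8 would move in one motion. As drawn, from left to right, this step is an uncatalysed transfer of two hydrogens from an alcohol to a carbonyl group. Partner A is `[OH:8][CH2:1]C1CC1`, which bears C1, H8, H1 and O8, and partner B is `C[C:3](=[O:5])C(F)(F)F`, which bears C3 and O5. C1 carries H1, the hydroxyl group O8-H8 and a three-membered ring. C3 carries a methyl group and a trifluoromethyl group and is double-bonded to O5. The bond H1-C3 forms and H1-C1 breaks; H8-O5 forms and O8-H8 breaks. C1-O8 rises to a double bond and C3-O5 drops to a single bond.

The forecaster reasoned that with neither metal nor base present the cyclic transition state would carry charge separation and would be intrinsically costly. The trifluoromethyl group on C3 should make the carbonyl eager to accept a hydride, and the cyclopropyl ring on C1 should stabilise the partial positive charge at C1. Both effects were expected to lower the barrier. Converting the ketone into its alcohol should be favourable, and converting the primary alcohol into an aldehyde should be unfavourable. The forecaster concluded that the two would roughly offset and that the transition state would sit near the middle of the path. The forecaster reasoned that a basic O5 and a short distance would give a compact forming H8-O5 bond, still stretched from its final value. The hydride transfer should be heavier and slower, and H1-C3 would be the longer forming bond, roughly midway between broken and made.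

What follows is enthalpy at ωB97M-V/def2-TZVP on geometries from B3LYP-D3(BJ)/def2-SVP in the gas phase wherever nothing else is named, with each barrier counted from the separated molecules. Between the two sides of the step, the calculation places a reaction energy in enthalpy between the separate, relaxed molecules of the two sides at ωB97M-V/def2-TZVP//B3LYP-D3(BJ)/def2-SVP in the gas phase that comes to -7.8 kcal/mol. At this level the step is more exothermic than the forecaster expected in guessing that the two conversions would roughly offset. The transition state has a single imaginary frequency of 1330i cm-1. Its energy splits into distortion and interaction: the 40.6 kcal/mol of electronic energy to distort partner A, the 16.2 kcal/mol of electronic energy to distort partner B and the electronic interaction energy of -41.1 kcal/mol between them add up to the barrier of 15.7 kcal/mol in electronic energy above the separated molecules at B3LYP-D3(BJ)/def2-SVP in the gas phase. The electronic distortion energy of partner A at B3LYP-D3(BJ)/def2-SVP in the gas phase, 40.6 kcal/mol, is larger than that of partner B, 16.2 kcal/mol. Among the frontier orbitals, the gap from the HOMO of partner A to the LUMO of partner B at B3LYP-D3(BJ)/def2-SVP, 5.6 eV, is smaller than the gap from the HOMO of partner B to the LUMO of partner A at B3LYP-D3(BJ)/def2-SVP, 9.2 eV. The climb to the transition state comes out as a barrier of 21.9 kcal/mol in enthalpy above the separated molecules at ωB97M-V/def2-TZVP//B3LYP-D3(BJ)/def2-SVP in the gas phase. The blind forecast of 35.0 kcal/mol for the barrier in enthalpy above the separated molecules at ωB97M-V/def2-TZVP//B3LYP-D3(BJ)/def2-SVP in the gas phase came out 13.1 kcal/mol too high.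

Now the geometry of the transferring hydrogens. H1 ends on C3 with an H1-C3 distance of 1.11 Å at the product end of the path, and the optimised structure has an H1-C3 distance of 1.34 Å at the transition state. The forecast of 1.35 Å for H1-C3 came out 0.01 Å too long, which counts as a hit. H8 ends on O5 with an H8-O5 distance of 0.98 Å at the product end of the path, and the same optimised structure has an H8-O5 distance of 1.28 Å at the transition state. The forecast of 1.15 Å for H8-O5 came out 0.13 Å too short. The bonds that break start from an H1-C1 distance of 1.11 Å at the reactant end of the path and an O8-H8 distance of 0.97 Å. In the optimised structure they stand at an H1-C1 distance of 1.35 Å at the transition state and an O8-H8 distance of 1.12 Å.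

How far has each bond come, and where has the charge gone? Charges are IAO charges and bond orders are Wiberg bond orders in the IAO basis, at B3LYP-D3(BJ)/def2-SVP. Across the two partners, partner A has given up 0.27 e of charge at the transition state, and partner B has taken up 0.27 e of charge at the transition state. For the hydrogen on carbon, H1-C3 has covered 50% of the way to its product bond order at the transition state, and H1-C1 has covered 51% of the way to its product bond order. For the hydrogen on oxygen, H8-O5 has covered 43% of the way to its product bond order, and O8-H8 has covered 43% of the way to its product bond order. By these bond orders the hydride is slightly ahead of the proton, so the guess that the hydride transfer would be slower does not hold. The four forming and breaking bonds have made 47% of their change in bond order on average. The four bonds also show a synchronicity of 0.95 at the transition state. The path has a single stage. The blind forecast that the transition state would be central holds: this is a central transition state.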